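`CC(=O)[CH:3]=[N+:2]=[N-:9].C[C:6](C=O)=[CH2:8]`

Start with the ring of atoms in which the bonds change: at the saddle point it holds five atoms, C3, N2, N9, C6 and C8, and you can find each of them in the reaction as drawn, `CC(=O)[CH:3]=[N+:2]=[N-:9].C[C:6](C=O)=[CH2:8]>>CC(=O)[C@H:3]1[N:2]=[N:9][C@@:6](C)(C=O)[CH2:8]1`. As drawn, from left to right, this step is a 1,3-dipolar cycloaddition of a diazo compound to an alkene.

What are the two molecules? The left one, `CC(=O)[CH:3]=[N+:2]=[N-:9]`, supplies a chain of three reacting atoms: C3, N2 and N9. C3 carries one hydrogen and an acetyl group, attached through its carbonyl carbon. C3 is double-bonded to N2, and N2 is double-bonded to N9. The drawing puts a formal positive charge on N2 and a formal negative charge on N9. The right one, `C[C:6](C=O)=[CH2:8]`, supplies two reacting atoms, C6 and C8, joined by a double bond. C8 is a methylene end with two hydrogens. C6 has no hydrogen of its own and carries a methyl group and a formyl group.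

Which bonds change? C3-C8 forms, joining the carbon end of the chain to the methylene end. N9-C6 forms, joining the nitrogen end of the chain to the carbon that carries both groups. C3-N2 drops to a single bond, and C8-C6 drops to a single bond. N2-N9 is drawn as a double bond on both sides of the arrow.

What is new in the product, `CC(=O)[C@H:3]1[N:2]=[N:9][C@@:6](C)(C=O)[CH2:8]1`? It has a five-membered ring, closed by those two new bonds, and it has no formal charges. C3 bears the acetyl group and one hydrogen, C6 bears the methyl and formyl groups, and C8 bears two hydrogens. Both C3 and C6 are drawn as stereocentres.

Counted from the separated molecules; in this class two molecules meet at the saddle point; all at B3LYP-D3(BJ)/def2-SVP in the gas phase, the geometries and harmonic frequencies too. Vibrations keep half a quantum each even at absolute zero: the zero-point energy; its change on the way to the saddle point goes into the barrier. In electronic energy 9.8 kcal/mol, with zero-point energy 11.2 kcal/mol: this reaction's correction comes to +1.4 kcal/mol. 641 reactions of the class are counted: their median correction is +1.6 kcal/mol, and four of five run from +1.2 kcal/mol to +2.0 kcal/mol. A margin of 0.4 kcal/mol around the electronic barrier plus 1.6 kcal/mol took in at least four in five of these reactions: keep it for a further reaction. For this reaction the sum is 11.4 kcal/mol, the computed barrier 11.2 kcal/mol: a gap of 0.2 kcal/mol, inside the margin.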